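For the step `CC(=O)O[C:3]([CH:9]=[CH2:2])=[CH2:8].C[C:7](C(=O)C(F)(F)F)=[CH2:6]>>CC(=O)O[C:3]1=[CH:9][CH2:2][C@:7](C)(C(=O)C(F)(F)F)[CH2:6][CH2:8]1`, what is the barrier at each level of theory, and what does each change of level do to it?

C2-C7 and C8-C6 are the two bonds to be made. In the drawing, C2-C9 drops to a single bond, C3-C8 drops to a single bond, C7-C6 drops to a single bond, and C9-C3 rises to a double bond. The step drawn here, read from left to right, is a Diels-Alder reaction.

The structures show where these changes fall. The four carbons of `[CH2:2]=[CH:9][C:3](=[CH2:8])OC(C)=O` run C8, C3, C9, C2, with methylene ends at C8 and C2 and the acetoxy group on C3. In `[CH2:6]=[C:7](C)C(=O)C(F)(F)F` the double bond joins C7 and C6; C6 is a methylene end, and C7 carries the methyl group and the trifluoroacetyl group. C2 joins C7 and C8 joins C6, and the two molecules become one. The product `CC(=O)O[C:3]1=[CH:9][CH2:2][C@:7](C)(C(=O)C(F)(F)F)[CH2:6][CH2:8]1` has a six-membered ring that runs C3, C9, C2, C7, C6, C8. Its ring double bond joins C3 and C9, the acetoxy group remains on C3, and C7 now has four carbon neighbours, among them the methyl carbon and the carbonyl carbon of the trifluoroacetyl group.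

At the saddle point the reacting atoms form a ring of six atoms, and the transition state is endo, with the trifluoroacetyl group as reference group, and s-cis. The saddle point and the minima on both sides were optimised at B3LYP-D3(BJ)/def2-SVP in the gas phase, and each of the other levels is a single point on those structures. What does going to each of these levels do to the barrier? What number stands at each level? And what becomes of the reaction energy?

For the energies that come, what follows is electronic energy at B3LYP-D3(BJ)/def2-SVP in the gas phase, with each barrier counted from the separated molecules, wherever nothing else is named. Three single points are to be taken in turn, and the opening one changes both functional and basis set.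

In electronic energy in the gas phase, the change from B3LYP-D3(BJ)/def2-SVP to M06-2X/6-311+G(d,p)//B3LYP-D3(BJ)/def2-SVP raises the barrier, counted from the separated molecules, by 5.6 kcal/mol.

Next the functional stays and the basis set changes.

In electronic energy in the gas phase, the change from B3LYP-D3(BJ)/def2-SVP to M06-2X/def2-TZVP//B3LYP-D3(BJ)/def2-SVP raises the barrier, counted from the separated molecules, by 7.8 kcal/mol.

Then the basis set stays and the functional changes.

In electronic energy in the gas phase, the change from B3LYP-D3(BJ)/def2-SVP to ωB97M-V/def2-TZVP//B3LYP-D3(BJ)/def2-SVP raises the barrier, counted from the separated molecules, by 8.4 kcal/mol.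

Now the barriers themselves, in the same order of levels. Keeping the structures of the saddle point and of the minima on both sides as B3LYP-D3(BJ)/def2-SVP gave them, the barrier in electronic energy above the separated molecules in the gas phase is 5.0 kcal/mol at B3LYP-D3(BJ)/def2-SVP, 10.6 kcal/mol at M06-2X/6-311+G(d,p), 12.8 kcal/mol at M06-2X/def2-TZVP and 13.4 kcal/mol at ωB97M-V/def2-TZVP.

The reaction energies come in that order too, from the two starting molecules to the closed ring. The calculation assigns the step a reaction energy of -44.7 kcal/mol at B3LYP-D3(BJ)/def2-SVP in the gas phase, in electronic energy, between the separate, relaxed molecules of the two sides. The opening single point brings a reaction energy of -46.5 kcal/mol at M06-2X/6-311+G(d,p)//B3LYP-D3(BJ)/def2-SVP in the gas phase, in electronic energy, between the separate, relaxed molecules of the two sides. The second single point brings a reaction energy of -44.0 kcal/mol at M06-2X/def2-TZVP//B3LYP-D3(BJ)/def2-SVP in the gas phase, in electronic energy, between the separate, relaxed molecules of the two sides. The third single point brings a reaction energy of -46.7 kcal/mol at ωB97M-V/def2-TZVP//B3LYP-D3(BJ)/def2-SVP in the gas phase, in electronic energy, between the separate, relaxed molecules of the two sides.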